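Question: when `Cl[c:9]1o[cH:8][cH:7][cH:2]1` and `N#C/[CH:5]=[CH:6]\C#N` combine to a bicyclic adduct, which of the two modes of approach, endo or exo, has which barrier, and in what do the two transition states differ?

Answer. Start with the bonds. Two new bonds are needed between the two molecules: C9-C5 forms and C8-C6 forms. C9 is the ring carbon that carries the chlorine atom and is joined to the ring oxygen. C8 is the other carbon next to that oxygen and carries a hydrogen atom. C5 and C6 are the two alkene carbons of the second molecule, and each of them bears one cyano group. Inside the five-membered ring, C9-C2 drops to a single bond and C7-C8 drops to a single bond, while C2-C7 rises to a double bond. In the alkene, C5-C6 drops to a single bond. No bond breaks. The oxygen atom ends as a bridge between C9 and C8 in the product.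

This list of bonds is common to both paths. The fork lies in the relative configuration at C5 and C6. The endo path gives `N#C[C@H:6]1[C@H:8]2[CH:7]=[CH:2][C@:9](Cl)(O2)[C@H:5]1C#N`, the exo path gives `N#C[C@H:6]1[C@@H:5](C#N)[C@:9]2(Cl)[CH:2]=[CH:7][C@H:8]1O2`. In each transition state the reacting atoms C9, C2, C7, C8, C6 and C5 form a ring of six atoms.

Three things are open. How far have the two new bonds come at each saddle point? How high is each barrier from the common zero? Which adduct lies where in energy?

For the bonds a convention is needed: bond orders are Wiberg bond orders in the IAO basis and charges are IAO charges, at B3LYP-D3(BJ)/def2-SVP. C9 and C8 carry different substituents. How do their two new bonds stand at the endo saddle point? In the calculation, at the endo transition state, C8-C6 and C9-C5 are about equally far along. As for the place of the saddle point along the way from the starting molecules to the adduct, the transition state is central in both paths. Setting the endo and exo saddle points side by side, the two paths are about the same in the share of its change in bond order that C9-C5 has made, the share of its change in bond order that C8-C6 has made, the charge on C9, the charge on C8, the charge on C5 and the charge on C6, all at the transition state.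

Now the energies, again with a convention: the level is ωB97M-V/def2-TZVP//B3LYP-D3(BJ)/def2-SVP in the gas phase and the energies are given in electronic energy, unless something else is named; a barrier is counted from the separated molecules. For the two adducts the computed result is that the reaction energy in electronic energy between the separate, relaxed molecules of the two sides at ωB97M-V/def2-TZVP//B3LYP-D3(BJ)/def2-SVP in the gas phase on the exo path, -13.3 kcal/mol, is higher than that on the endo path, -16.6 kcal/mol.

Next the barriers, which are counted from the same pair of molecules. The calculation finds that going from the endo path to the exo path raises the barrier in electronic energy above the separated molecules at ωB97M-V/def2-TZVP//B3LYP-D3(BJ)/def2-SVP in the gas phase by 3.1 kcal/mol, from 14.7 kcal/mol to 17.8 kcal/mol. At the level of the geometries themselves, the barrier in electronic energy above the separated molecules at B3LYP-D3(BJ)/def2-SVP in the gas phase on the exo path, 15.6 kcal/mol, is higher than that on the endo path, 12.6 kcal/mol.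

The verdict on the two modes of approach: the endo path is favoured over the exo path, of the paths computed.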